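The bonds to be made and broken in `FC(F)[CH2:5][OH:6].C/[CH:4]=[N:9]/c1ccc(F)cc1>>FC(F)[CH:5]=[O:6].C[CH2:4][NH:9]c1ccc(F)cc1` are these: H5-C4 and H6-N9 form, while H5-C5 and O6-H6 break. The step drawn here, read from left to right, is an uncatalysed transfer of two hydrogens from an alcohol to an imine. The alcohol `FC(F)[CH2:5][OH:6]` is a primary alcohol: C5 carries O6, the hydrogen H5, one further hydrogen without a label and a difluoromethyl group, and O6 carries H6. The imine `C/[CH:4]=[N:9]/c1ccc(F)cc1` has a double bond between C4 and N9. C4 carries a methyl group and one hydrogen, and N9 carries a six-membered aromatic ring with a fluorine opposite the nitrogen. No atom in either molecule bears a formal charge. H5 passes between two carbons, from C5 to C4, and H6 passes from an oxygen, O6, to a nitrogen, N9. The two atoms that give up hydrogen, C5 and O6, are bonded to each other; C4 and N9, which receive it, are bonded too. C5-O6 rises to a double bond, and C4-N9 drops to a single bond. The new aldehyde `[O:6]=[CH:5]C(F)F` has its carbonyl group at C5, which now bears one hydrogen and the difluoromethyl group. In the new secondary amine `C[CH2:4][NH:9]c1ccc(F)cc1`, C4 now bears two hydrogens and N9 bears the former H6. Electronic energies in the gas phase, barriers from the separated molecules; both levels on geometries from B3LYP-D3(BJ)/def2-SVP. The barrier of this step: 26.0 kcal/mol at B3LYP/def2-SVP; 18.9 kcal/mol at B3LYP-D3(BJ)/def2-SVP; the move, -7.1 kcal/mol. Computed alike, 188 steps of its class show a median move of -6.4 kcal/mol; eight of ten are found in the span from -7.8 kcal/mol to -5.1 kcal/mol: this step lies inside that span. On a next step computed alike the B3LYP/def2-SVP barrier and the class's median together estimate the barrier that B3LYP-D3(BJ)/def2-SVP would give, allowance 1.4 kcal/mol: the sum lay that near in eight of ten or more of the steps counted. With nothing added this step's barriers at B3LYP/def2-SVP and at B3LYP-D3(BJ)/def2-SVP lie 7.1 kcal/mol apart; with the median added the sum reads 19.6 kcal/mol and misses by 0.7 kcal/mol: within the allowance. None of the 188 steps counted is this step. This step's barrier is better taken from ωB97M-V/def2-TZVP, which on the same geometries gives 30.2 kcal/mol.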